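Which bonds change, and between which atoms, in the step `C/[N:2]=[CH:8]/[N-:1][N+:3]#[C:5]c1ccc(Br)cc1>>C[n:2]1[cH:8][n:1][n:3][c:5]1-c1ccc(Br)cc1`, and what barrier does it carry?

C5 bears the para-bromophenyl group and N2 bears a methyl group, while C8, drawn double-bonded to N2, carries one hydrogen. The step drawn here, read from left to right, is a ring closure of an N-imidoyl nitrile imine to a 4H-1,2,4-triazole.

The reactant is an open chain running N2, C8, N1, N3, C5, so the two atoms at its ends are the ones that bond. Its nitrile imine unit is C5, N3 and N1: C5-N3 is drawn as a triple bond, N3 has a formal positive charge and N1 a formal negative charge. The imidoyl group, made up of C8 and N2, stands on N1. In the step, C5-N2 forms and closes a five-membered ring. C8-N2 drops to a single bond, N1-C8 rises to a double bond, and C5-N3 drops to a double bond. N2 now has three single bonds, to the methyl carbon, C8 and C5, and C5 now bears N2, N3 and the aryl ring. The formal charges on N1 and N3 are gone.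

Both barriers start from the reactant at its lowest located minimum; B3LYP-D3(BJ)/def2-SVP, gas phase, is the level of geometries, harmonic frequencies and energies alike; in this class one molecule passes through the saddle point. The energy that vibrations keep at absolute zero, the zero-point energy, differs between starting point and saddle point: that difference is added to the electronic barrier. The electronic barrier of this step, 6.0 kcal/mol, becomes 5.6 kcal/mol with zero-point energy: the correction amounts to -0.4 kcal/mol. A median correction of -0.5 kcal/mol comes from 65 counted steps of the class; the range -0.6 kcal/mol to -0.4 kcal/mol covers four of five; the step told here lies at the upper end of that range. Expect a further step's barrier with zero-point energy to be its electronic barrier less 0.5 kcal/mol, with a margin of 0.1 kcal/mol, as in at least four of five counted steps of the class. Applied here the rule yields 5.5 kcal/mol, the calculation 5.6 kcal/mol; that leaves 0.1 kcal/mol, which is inside the margin.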